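`CCCC[S:9][O:4][CH2:6][C:2]#[CH:3]`

Ring first: at the saddle point the reacting atoms S9, O4, C6, C2 and C3 make a ring of five atoms, and the step as drawn is `CCCC[S:9][O:4][CH2:6][C:2]#[CH:3]>>CCCC[S@@:9]([CH:3]=[C:2]=[CH2:6])=[O:4]`.

As drawn, from left to right, this step is a [2,3]-sigmatropic rearrangement of a propargylic sulfenate to an allenyl sulfoxide.

Notes to self, starting from the left side. The reactant is an open chain with no ring anywhere in it. S9 carries a straight butyl chain and a single bond to O4. O4 has a second single bond, to C6, a methylene carbon with two hydrogens. C6 is bonded to C2, and C2 carries the triple bond to C3, the alkyne end with its one hydrogen. The butyl chain has no bond on the list of changes and stands the same on both sides of the arrow.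

Now the changes, five bonds in all. C3-S9 forms, joining the sulfur to the alkyne end, two bonds along from C6. C6-O4 breaks, detaching the oxygen from the methylene carbon. C2-C6 rises to a double bond. C3-C2 drops to a double bond. O4-S9 rises to a double bond.

What is new in the product is an allene of C3, C2 and C6, with C2 double-bonded on both sides, attached through C3 to a sulfoxide sulfur. S9 now bears the butyl chain, the doubly bonded O4 and C3, and it is drawn with a defined configuration. C3 keeps its one hydrogen, and C6 is a methylene end.

In this class one molecule passes through the saddle point; level, geometries and harmonic frequencies: B3LYP-D3(BJ)/def2-SVP, gas phase; both barriers count from the reactant at its lowest located minimum. Zero-point energy is what a molecule's vibrations keep at absolute zero; a barrier takes in its change from starting point to saddle point. The barrier goes from 21.7 kcal/mol in electronic energy to 20.3 kcal/mol with zero-point energy: by -1.4 kcal/mol. 66 reactions counted for the class: a median correction of -1.5 kcal/mol, four in five between -1.8 kcal/mol and -1.3 kcal/mol. Among these reactions a correction of -1.5 kcal/mol brought the electronic barrier to the one with zero-point energy, within a margin of 0.3 kcal/mol, in at least four cases in five. Here: 20.2 kcal/mol with the median correction, 20.3 kcal/mol by the calculation: 0.1 kcal/mol apart, inside the margin.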